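`CC(C)[C:7]1=[CH:3][C:6](=O)[C@@H:9]1[Si](C)(C)C>>CC(C)/[C:7]([CH:3]=[C:6]=O)=[CH:9]\[Si](C)(C)C` and `COC[C:7]1=[CH:3][C:6](=O)[C@@H:9]1[Si](C)(C)C>>COC/[C:7]([CH:3]=[C:6]=O)=[CH:9]\[Si](C)(C)C`.

The pair shown is made of two reactions of a single class: each time, from left to right as drawn, an electrocyclic ring opening of a cyclobutenone to a vinylketene.

Same in both reactions: the left-hand side is a cyclobutenone, a four-membered carbon ring of C3, C6, C9 and C7, with the ketone oxygen on C6 and a trimethylsilyl group on C9, and the right-hand side is an open-chain vinylketene holding the same atoms. Note to self: read the right-hand side along the chain, from the silicon through C9, C7, C3 and C6 to the oxygen. The ring is gone there. Bond changes, identical for the two members: C6-C9 breaks, and nothing new joins two atoms that were unbonded on the left. C7-C9, a single bond in the ring, rises to a double bond. C6-C3 rises to a double bond as well, which leaves C6 with double bonds to C3 and to oxygen. C3-C7, the ring's double bond, drops to a single bond. The one thing changed between the members is the group on C7: an isopropyl group in the isopropyl member, a methoxymethyl group in the methoxymethyl member. On both sides of each reaction it stands directly on C7, an atom whose bonds change, attached through its central carbon in the isopropyl member and through its methylene carbon in the methoxymethyl member, with the ether oxygen bonded to that methylene carbon.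

The same structures, those optimised at B3LYP-D3(BJ)/def2-SVP, are used at both levels; gas phase and electronic energy are common to the four reaction energies; either member's reaction energy is a difference between the reactant and the product, each at its lowest located minimum: right-hand side less left-hand side; two reaction energies within 1.0 kcal/mol of each other are too close to call; otherwise the more negative one is named as the lower.

At M06-2X/def2-TZVP, 0.5 kcal/mol is computed as the reaction energy of the isopropyl member, -4.9 kcal/mol as that of the methoxymethyl member, so that the methoxymethyl member lies 5.4 kcal/mol lower.

The reaction energies at ωB97M-V/def2-TZVP are 2.8 kcal/mol (the isopropyl member) and -2.2 kcal/mol (the methoxymethyl member); the difference comes to 5.0 kcal/mol, and the lower value belongs to the methoxymethyl member.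

The methoxymethyl member's reaction energy less the isopropyl member's equals the energy of an exchange on paper, in which the methoxymethyl member's reaction runs forwards and the isopropyl member's backwards.

Putting ωB97M-V/def2-TZVP in place of M06-2X/def2-TZVP shifts the isopropyl member's reaction energy by +2.3 kcal/mol and the methoxymethyl member's by +2.7 kcal/mol; that takes the difference from -5.4 kcal/mol to -5.0 kcal/mol: a change of 0.4 kcal/mol.

For this class the count runs over 350 pairs, which draw on 307 reactions: the median shift of a reaction energy is 2.4 kcal/mol in size, the median change of a difference 0.3 kcal/mol; eight in ten differences change by 0.6 kcal/mol or less; a lower member can be named at M06-2X/def2-TZVP in 247 pairs: at ωB97M-V/def2-TZVP the same member is lower in 229, the other in none, and the call is too close in 18; this pair was itself counted for the class.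

Looking ahead to the next pair of this class, estimate the difference at ωB97M-V/def2-TZVP by the one at M06-2X/def2-TZVP; eight times out of ten the two lie within 0.6 kcal/mol; of the 247 ranked pairs the ranking survives in 229; one reaction energy alone shifts by 2.4 kcal/mol in the median, at least double the 0.3 kcal/mol of a difference; what is measured is the change of level, not the error of either level.

Held against that rule, this pair's difference changes by 0.4 kcal/mol, within the rule's 0.6 kcal/mol; at M06-2X/def2-TZVP as at ωB97M-V/def2-TZVP, the lower reaction energy belongs to the methoxymethyl member.

How often such an estimate holds was counted on some computed cases of the class; for further cases it may hold less often.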